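Student: In `NC(=O)[CH:5]=[CH2:9].Fc1ccc([C:3](=[O:1])[O:8][OH:2])cc1>>NC(=O)[C@H:5]1[CH2:9][O:2]1.Fc1ccc([C:3]([OH:1])=[O:8])cc1`, what has to change, and how high is the barrier at each level of theory?

Tutor: Start with the bonds. C9-O2, C5-O2 and H2-O1 form, while O2-H2 and O2-O8 break. Read the two sides of the drawing against each other: O2 leaves the peracid and ends up bridging C5 and C9, and H2 ends up on O1. In the drawn product, C5, C9 and O2 make a three-membered ring. On the acid side, C3-O1 drops to a single bond and O8-C3 rises to a double bond. In the alkene, C9-C5 drops to a single bond. The step drawn here, read from left to right, is an epoxidation of an alkene by a peracid (the Prilezhaev reaction).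

The saddle point and the minima on both sides were optimised at B3LYP-D3(BJ)/def2-SVP, and every other level here is a single point on those geometries. The optimised transition state is s-trans, with the oxygen of the non-reacting carbonyl group on C5 on the side of its bond to C5 away from the double bond C9-C5. Two questions are open now. How high is the barrier at each level, and how far does each number stand from the one at the geometry's own level?

Unless the sentence names something else, read every energy as electronic energy at B3LYP-D3(BJ)/def2-SVP in the gas phase and every barrier as measured from the separated molecules. For the geometry's own level, the calculation gives a 13.1 kcal/mol barrier in electronic energy above the separated molecules at B3LYP-D3(BJ)/def2-SVP in the gas phase. With a second basis set, the step has a 14.9 kcal/mol barrier in electronic energy above the separated molecules at B3LYP-D3(BJ)/def2-TZVP//B3LYP-D3(BJ)/def2-SVP in the gas phase. With a second functional as well, the step carries a 28.9 kcal/mol barrier in electronic energy above the separated molecules at M06-2X/def2-TZVP//B3LYP-D3(BJ)/def2-SVP in the gas phase.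

Now compare the two sides of the reaction as a whole, in the same order of levels. The reference entry is a -49.0 kcal/mol reaction energy in electronic energy between the separate, relaxed molecules of the two sides at B3LYP-D3(BJ)/def2-SVP in the gas phase. Next comes a -46.5 kcal/mol reaction energy in electronic energy between the separate, relaxed molecules of the two sides at B3LYP-D3(BJ)/def2-TZVP//B3LYP-D3(BJ)/def2-SVP in the gas phase. The third entry is a -54.7 kcal/mol reaction energy in electronic energy between the separate, relaxed molecules of the two sides at M06-2X/def2-TZVP//B3LYP-D3(BJ)/def2-SVP in the gas phase.

Back to the barrier, and to the second question: how far does each level stand from the reference? With B3LYP-D3(BJ)/def2-SVP as the reference, B3LYP-D3(BJ)/def2-TZVP//B3LYP-D3(BJ)/def2-SVP gives a barrier, counted from the separated molecules, that is 1.8 kcal/mol higher, in electronic energy in the gas phase. For the remaining level, with B3LYP-D3(BJ)/def2-SVP as the reference, M06-2X/def2-TZVP//B3LYP-D3(BJ)/def2-SVP gives a barrier, counted from the separated molecules, that is 15.8 kcal/mol higher, in electronic energy in the gas phase. Outside that comparison, ωB97M-V/def2-TZVP, which benchmarks usually find more accurate, gives this step a barrier of 24.9 kcal/mol on the same geometries. ωB97M-V/def2-TZVP also gives this step a reaction energy of -50.9 kcal/mol, though there it is not clearly the better level.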